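`O=CN(O)C[C@@H](CC1CCCC1)C(=O)N1CC=C[C@H:5]1[C:3]([NH:4][c:2]1[n+]([O-:1])cc(F)c[cH:8]1)=[O:6]`

Start at the amide carbon C3: it carries the carbonyl oxygen O6 and C5, a carbon of a five-membered ring that holds one nitrogen and one carbon-carbon double bond. Its other neighbour, N4, carries H4 and C2, and C2 belongs to a six-membered aromatic ring whose nitrogen bears the oxide oxygen O1 and whose carbon opposite C2 bears fluorine. Here is the whole molecule: `O=CN(O)C[C@@H](CC1CCCC1)C(=O)N1CC=C[C@H:5]1[C:3]([NH:4][c:2]1[n+]([O-:1])cc(F)c[cH:8]1)=[O:6]`

The step is a turn about the bond from carbon to nitrogen of an N-aryl amide. You will find O1 on the ring atom beside C2, and C8 on the other flank of C2. Both energies and geometries rest on OrbMol v2, which is a neural network potential.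

Which atom faces O6 at each end of the step? In the starting form C2 stands on the side of O6, and in the final form H4 does. How far does the turning bond stretch? C3-N4 goes from 1.37 Å through 1.45 Å at the top of the barrier to 1.37 Å. At the top of the barrier the torsion O6-C3-N4-H4 comes to 50°; it is about 180° in the starting form and about 0° in the final form. In the starting form the torsion angle O6-C3-N4-C2 is about 0°, at the top of the barrier -103°, in the final form about 180°. Does N4 fold as you pass over the top? The angle sum at N4 is 360° in the starting form, about 355° at the top of the barrier and 360° in the final form. And the other bonds at C3? C3-C5 stays at 1.53 Å throughout, and C3-O6 is 1.21 Å in the starting form, 1.20 Å at the top of the barrier and 1.21 Å in the final form. The potential imitates ωB97M-V/def2-TZVPD.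

What becomes of the contact between H4 and O1? In the starting form the distance H4···O1 is 2.0 Å, at the top of the barrier 3.6 Å, in the final form 3.4 Å. Does the aromatic ring stay still? The group joined through N4-C2 turns as well: the twist about N4-C2 (zero when flat) goes from about 5° in the starting form to about 15° at the top of the barrier and to about 65° in the final form.

Now to the cost. The measure is gas-phase electronic energy, from the first minimum. The end lies 6.3 kcal/mol above the start. Getting across takes a climb of 15.4 kcal/mol to the saddle point. The barrier belongs to one initial conformer. The ledger closes with 9.1 kcal/mol for the reverse step. Just one of the two ways over the top was computed.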